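A: In `C[Si:1](C)(C)[O:7]/[CH:3]=[CH:6]\[C:5](C(F)(F)F)=[O:9]>>C[Si:1](C)(C)[O:9]/[C:5](C(F)(F)F)=[CH:6]\[CH:3]=[O:7]`, O9-Si1 has to form and O7-Si1 has to break.

B: So the trimethylsilyl group changes oxygen?

A: Yes. Si1 sits on O7 in the reactant and on O9 in the product.

B: What lies between those two oxygens?

A: Three carbons, C3, C6 and C5, so the chain O7, C3, C6, C5, O9 holds five atoms.

B: And the double bonds along that chain?

A: In the reactant C3 and C6 share a double bond, and C5 carries a double bond to O9. In the product C5 and C6 share the double bond, and C3 carries a double bond to O7.

B: Then four further bonds change besides the two at silicon.

A: C5-C6 rises to a double bond, C3-O7 rises to a double bond, O9-C5 drops to a single bond and C6-C3 drops to a single bond.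

B: Where does the trifluoromethyl group stand?

A: On C5 in both structures. The ketone carbon of the reactant becomes the alkene carbon that bears O9 in the product, and C3, which bears O7 and one hydrogen, becomes an aldehyde carbon.

B: And the arrangement about the carbon-carbon double bond?

A: As drawn, O7 and C5 stand on the same side of it in the reactant, and O9 and C3 stand on the same side of it in the product.

B: Any formal charges?

A: None on any atom in either structure. Each side has one carbon-carbon double bond, one carbon-oxygen double bond and one bond from silicon to oxygen.

B: How high is the pass for this transfer?

A: Each number in a solvent rests on single points at the gas-phase geometries, in electronic energy at B3LYP-D3(BJ)/def2-SVP, and is set against the gas phase; the barrier is counted from the minimum at the reactant end of the path; up to 0.5 kcal/mol counts as about the same. For the transfer of Si1 from O7 to O9, the calculation gives a barrier of 12.8 kcal/mol in the gas phase.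

B: In acetonitrile the conductor-like model raises the barrier by 0.2 kcal/mol and SMD leaves it unchanged to the tenth of a kcal/mol: both count as about the same as in the gas phase.

A: In toluene the conductor-like model raises the barrier by 0.1 kcal/mol and SMD leaves it unchanged to the tenth of a kcal/mol: both count as about the same as in the gas phase.

B: Acetonitrile and toluene leave the barrier about where the other does, 0.1 kcal/mol apart, both in the conductor-like model.

A: Now the atoms that take part in the transfer.

B: Charges are IAO charges.

A: The labelled atoms are, as drawn, the silicon Si1, the oxygens O7 and O9 and the carbons C3, C6 and C5, and at them O9-Si1 forms, O7-Si1 breaks, C5-C6 rises to a double bond, C3-O7 rises to a double bond, O9-C5 drops to a single bond and C6-C3 drops to a single bond.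

B: At the transition state the labelled atoms bear about as much charge, signs aside, as at the reactant end of the path.

A: In every 100 steps computed alike whose labelled atoms bear about as much charge, signs aside, at the transition state, acetonitrile in the conductor-like model lowers the barrier in 51, raises it in 16 and leaves it about the same in 33: this step belongs to the 33 with about the same barrier; in SMD acetonitrile leaves this step's barrier about the same.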